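`CC[N+:5](=[CH2:6])[O-:7].N#CC[CH:2]=[CH2:3]>>CC[N:5]1[CH2:6][CH2:3][C@@H:2](CC#N)[O:7]1`

`C1CC1[N+:5](=[CH2:6])[O-:7].N#CC[CH:2]=[CH2:3]>>N#CC[C@H:2]1[O:7][N:5](C2CC2)[CH2:6][CH2:3]1`

Read from left to right, both reactions drawn here are of one class: each is a 1,3-dipolar cycloaddition of a nitrone to an alkene.

Same in the ethyl member and the cyclopropyl member: the alkene and the nitrone core. The alkene carries a cyanomethyl group on C2, and C3 is its methylene end. In the nitrone, N5 has the formal plus charge, O7 the formal minus charge, and C6 is a methylene carbon double-bonded to N5. Two bonds form in each reaction: C6-C3 forms between the methylene carbon of the nitrone and the methylene end of the alkene, and O7-C2 forms between the nitrone oxygen and the substituted alkene carbon. C6-N5 drops to a single bond, C3-C2 drops to a single bond, and no bond breaks as drawn. The one change is the group on N5: ethyl in the ethyl member; in the cyclopropyl member, cyclopropyl, bonded through a ring carbon. N5 forms neither new bond; it is next to both C6 and O7, the nitrone atoms that do. Each product is a neutral five-membered ring, an isoxazolidine, running N5, C6, C3, C2, O7 and back to N5. The cyanomethyl group stands on C2, and the ethyl or cyclopropyl group stands on N5.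

The numbers compared are electronic energies at B3LYP-D3(BJ)/def2-SVP; no lower barrier is named where the two lie within 1.0 kcal/mol; the energies in both media rest on the geometries optimised in the gas phase; both members' barriers are counted from the separated molecules. The members are compared by their endo transition states, and the exo ones are left out.

In the gas phase the barrier is 5.7 kcal/mol for the ethyl member and 8.6 kcal/mol for the cyclopropyl member; the ethyl member's is the lower by 2.9 kcal/mol.

The ethyl member's barrier stands at 10.2 kcal/mol and the cyclopropyl member's at 12.4 kcal/mol in a conductor-like polarizable continuum model of acetonitrile; between the two lies a gap of 2.2 kcal/mol, the ethyl member being the lower.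

With the change of medium the ethyl member's barrier moves by +4.5 kcal/mol and the cyclopropyl member's by +3.8 kcal/mol; the gap, the cyclopropyl member's barrier less the ethyl member's, goes from +2.9 kcal/mol to +2.2 kcal/mol: a move of 0.7 kcal/mol.

For the 211 pairs counted in this class, which 286 reactions make up, a gap moves by 0.5 kcal/mol in the median where a barrier moves by 3.0 kcal/mol (sizes alone), and by 1.0 kcal/mol or less in eight pairs of ten; counted over the 136 pairs whose gap is called in the gas phase: the same order in the conductor-like model of acetonitrile in 115, the other order in 2, too close to call in 19; this pair is among those counted.

If a further pair of this class is in question, the gap in the conductor-like model of acetonitrile is usually found within 1.0 kcal/mol of the gap in the gas phase; a single barrier is another matter: its median move, 3.0 kcal/mol, is at least twice the gap's, 0.5 kcal/mol; none of these numbers says how accurate the continuum model is.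

The gap of this pair moves by 0.7 kcal/mol, which lies within the 1.0 kcal/mol that covers eight cases of ten; the pair's order holds: the ethyl member has the lower barrier in the gas phase and in the conductor-like model of acetonitrile.

How often such an estimate holds was counted on some computed cases of the class; for further cases it may hold less often.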